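`CS[C:4](=[S:8])[O:6][CH2:7][CH2:2]c1ccco1>>CS[C:4]([SH:8])=[O:6].c1coc([CH:2]=[CH2:7])c1`

`CS[C:4](=[S:8])[O:6][CH2:7][CH2:2]CC#N>>CS[C:4]([SH:8])=[O:6].N#CC[CH:2]=[CH2:7]`

One class holds both reactions shown: taken from left to right as drawn, either one is a Chugaev elimination.

The 2-furyl member and the cyanomethyl member share one reacting frame, labelled alike in both. On the left-hand side of each stands a single molecule: C4 carries S8, O6 and a methylthio group, O6 is bonded to C7, C7 to C2, and C2 carries H2. On the right-hand side of each stand two molecules. One is the same in both members: C4 now holds O6 as a carbonyl oxygen and S8 as a thiol sulfur bearing the former H2. The other is a terminal alkene built on C2 and C7. H2-S8 is the new bond. H2-C2 and C7-O6 are lost. C2-C7 rises to a double bond, O6-C4 rises to a double bond, and C4-S8 drops to a single bond. The one group that changes from member to member sits on C2, itself an atom whose bonds change. In the 2-furyl member it is a furan ring, bonded through the ring carbon next to the ring oxygen. In the cyanomethyl member it is a methylene carbon carrying a cyano group, with that methylene between C2 and the cyano group. On the right-hand side each group stands on C2, now an alkene carbon.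

In the solvent model no structure is relaxed again: reactants and products stand as optimised in the gas phase; the level B3LYP-D3(BJ)/def2-SVP and electronic energy are common to the four reaction energies; a difference of 1.0 kcal/mol or less is too close to call; above that, the lower reaction energy is the more negative or less positive one; both reaction energies are defined alike: the difference between the separate, relaxed molecules of the two sides, with the left-hand side subtracted.

In the gas phase the 2-furyl member shows a reaction energy of 10.3 kcal/mol, the cyanomethyl member one of 16.0 kcal/mol: a difference of 5.7 kcal/mol, and the 2-furyl member lies lower.

The 2-furyl member has a reaction energy of 9.8 kcal/mol in a conductor-like polarizable continuum model of acetonitrile, the cyanomethyl member one of 15.6 kcal/mol; the two differ by 5.8 kcal/mol, with the 2-furyl member the lower.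

The difference, the cyanomethyl member's reaction energy less the 2-furyl member's, is itself a reaction energy: that of a formal exchange, the cyanomethyl member's reaction run forwards and the 2-furyl member's run backwards.

From the gas phase to the conductor-like model of acetonitrile, -0.5 kcal/mol is the shift of the 2-furyl member's reaction energy and -0.4 kcal/mol that of the cyanomethyl member's; the difference reads +5.7 kcal/mol in the gas phase and +5.8 kcal/mol in the conductor-like model of acetonitrile and so changes by 0.1 kcal/mol.

In this class, where 75 pairs of 92 reactions are counted, this change of medium shifts a reaction energy by 0.9 kcal/mol and the difference within a pair by 0.5 kcal/mol, median sizes; in eight pairs out of ten the difference changes by at most 1.0 kcal/mol; a lower member can be named in the gas phase in 61 pairs: in the conductor-like model of acetonitrile the same member is lower in 57, the other in none, and the call is too close in 4; this pair is part of that count.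

If a further pair from the class is to be judged, the difference in the gas phase is kept as the estimate in the conductor-like model of acetonitrile, with 1.0 kcal/mol either way covering eight cases out of ten; in 57 of the 61 ranked pairs the lower member stays the same; the 0.5 kcal/mol of a difference compares with 0.9 kcal/mol for a reaction energy on its own: larger, though not double; what is measured is the change of medium, not the error of the continuum model.

Held against that rule, this pair's difference changes by 0.1 kcal/mol, within the rule's 1.0 kcal/mol; the 2-furyl member stays the lower member, in the gas phase and in the conductor-like model of acetonitrile.

How often such an estimate holds was counted on some computed cases of the class; for further cases it may hold less often.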